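The methoxy member: `CO[C:6]1=[CH:3][CH2:1][S:4](=O)(=O)[CH2:9][CH:8]=[CH:2]1>>CO/[C:6]([CH:3]=[CH2:1])=[CH:2]/[CH:8]=[CH2:9].O=[S:4]=O`
The cyano member: `N#C[C:6]1=[CH:3][CH2:1][S:4](=O)(=O)[CH2:9][CH:8]=[CH:2]1>>N#C/[C:6]([CH:3]=[CH2:1])=[CH:2]/[CH:8]=[CH2:9].O=[S:4]=O`
The pair shown is made of two reactions of a single class: from left to right as drawn, a cheletropic loss of sulfur dioxide from a 2,7-dihydrothiepine 1,1-dioxide to a hexa-1,3,5-triene whose middle double bond is cis along the chain each time.

A single group separates the two reactions: the methoxy member carries a methoxy group on C6, and the cyano member carries a cyano group on that atom. The left-hand side of each reaction is one molecule, a seven-membered ring with a sulfur atom bearing two oxygen atoms. The right-hand side holds two molecules: an open chain of six carbon atoms with the changed group on it, and sulfur dioxide. Both reactions change the same bonds. C1-S4 breaks and C9-S4 breaks, so S4 stands apart with its two oxygen atoms, and C1 and C9 are the ends of the chain. C1-C3, C6-C2 and C8-C9 each rise to a double bond. C3-C6 and C2-C8 each drop to a single bond. The changed group is bonded to C6 on both sides, so it stands on an atom whose bonds change: C6 is the atom shared by C3-C6 and C6-C2. The two broken bonds lie further off: C1 stands two bonds from C6, through C3, and C9 three bonds from C6, through C2 and C8.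

At neither level is a structure relaxed again: reactants and products stand as optimised at B3LYP-D3(BJ)/def2-SVP; one definition serves both members: right-hand side less left-hand side, taken between the separate, relaxed molecules of the two sides; reaction energies are ranked with their signs, the more negative being the lower, and not ranked at 1.0 kcal/mol or less apart; the reaction energies compared are electronic ones, for the gas phase. The reaction energies at M06-2X/def2-TZVP are 20.4 kcal/mol (the methoxy member) and 16.9 kcal/mol (the cyano member): a difference of 3.5 kcal/mol, and the cyano member lies lower. Taken at ωB97M-V/def2-TZVP, the reaction energy is 20.5 kcal/mol in the methoxy member's case and 17.0 kcal/mol in the cyano member's; the two differ by 3.5 kcal/mol, with the cyano member the lower. The difference, the cyano member's reaction energy less the methoxy member's, is what a formal exchange would cost or give: the cyano member's reaction forwards together with the methoxy member's backwards. On going from M06-2X/def2-TZVP to ωB97M-V/def2-TZVP the reaction energy of the methoxy member shifts by +0.1 kcal/mol, the one of the cyano member by +0.1 kcal/mol; the difference is -3.5 kcal/mol both times: unchanged to the tenth. For 128 pairs from 92 reactions of the class, this change of level shifts a reaction energy by 0.1 kcal/mol and the difference within a pair by 0.2 kcal/mol, median sizes; in eight pairs out of ten the difference changes by at most 0.4 kcal/mol; of 71 pairs with a lower member at M06-2X/def2-TZVP, that member is still the lower at ωB97M-V/def2-TZVP in 67, the other one in none, and the call is too close in 4; this pair is part of that count. Given a further pair from this class, no correction is applied: the difference at M06-2X/def2-TZVP is taken over at ωB97M-V/def2-TZVP, and eight times out of ten that misses by 0.4 kcal/mol or less; the ranking is kept in 67 of 71 ranked pairs; in this class one reaction energy alone shifts no more than a difference changes: 0.1 kcal/mol against 0.2 kcal/mol in the median; the 0.4 kcal/mol reflects how the differences scatter, not how accurate either level is. The rule holds exactly here: the difference is the same to the tenth at both settings; and the cyano member keeps the lower reaction energy from M06-2X/def2-TZVP to ωB97M-V/def2-TZVP.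

How often such an estimate holds was counted on some computed cases of the class; for further cases it may hold less often.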